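The 2-pyridyl member: `CN=[C:7]=[N:6]C.c1ccc([C:5](=[O:2])[OH:3])nc1>>C/N=[C:7](/[NH:6]C)[O:2][C:5](c1ccccn1)=[O:3]`. The 3-cyanophenyl member: `CN=[C:7]=[N:6]C.N#Cc1cccc([C:5](=[O:2])[OH:3])c1>>C/N=[C:7](/[NH:6]C)[O:2][C:5](c1cccc(C#N)c1)=[O:3]`. As drawn, from left to right, either reaction is an addition of a carboxylic acid to a carbodiimide over a ring of six, giving the O-acylisourea.

A single group separates the 2-pyridyl member from the 3-cyanophenyl member: the ring bonded to C5 of the acid. In the 2-pyridyl member that ring is a pyridine, joined to C5 through the ring carbon next to the ring nitrogen. In the 3-cyanophenyl member it is a benzene ring with a cyano group on the ring carbon meta to the ring carbon that bears C5. The partner is the same molecule in both members: dimethylcarbodiimide, whose central carbon C7 stands between N6 and a second nitrogen that has no label, each nitrogen bearing a methyl group. In the acid, C5 carries the carbonyl oxygen O2 and the hydroxyl oxygen O3, and O3 bears the hydrogen H3. In both members two bonds form, N6-H3 and C7-O2, and one breaks, O3-H3. N6-C7 drops to a single bond, O2-C5 drops to a single bond, and C5-O3 rises to a double bond. The varied ring is a substituent on C5, an atom that forms and breaks no bond of its own, and C5 stands next to O2 and O3, which both do. Each product has C7 bonded to O2, to N6, which bears the former H3 and its methyl group, and by a double bond to the unlabelled nitrogen; C5 is the carbonyl carbon, with O3 as its carbonyl oxygen.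

Gaps of 1.0 kcal/mol or less are left uncalled; the barriers are given in electronic energy, in the gas phase; the two barriers have the same kind of zero: the separated molecules; each structure is the one optimised at B3LYP-D3(BJ)/def2-SVP, whatever the level of its energy. At M06-2X/def2-TZVP, the 2-pyridyl member has a barrier of 7.3 kcal/mol and the 3-cyanophenyl member one of 5.5 kcal/mol: the 3-cyanophenyl member has the lower barrier, by 1.8 kcal/mol. The barriers at ωB97M-V/def2-TZVP are 5.9 kcal/mol for the 2-pyridyl member and 3.8 kcal/mol for the 3-cyanophenyl member, a gap of 2.1 kcal/mol with the 3-cyanophenyl member as the lower. Between M06-2X/def2-TZVP and ωB97M-V/def2-TZVP the two barriers move by -1.4 kcal/mol (the 2-pyridyl member) and -1.7 kcal/mol (the 3-cyanophenyl member); taken as the 3-cyanophenyl member's barrier less the 2-pyridyl member's, the gap is -1.8 kcal/mol at M06-2X/def2-TZVP and -2.1 kcal/mol at ωB97M-V/def2-TZVP, a move of 0.3 kcal/mol. Among 37 counted pairs that 37 reactions of the class form, barriers move by 1.5 kcal/mol in the median, gaps by 0.2 kcal/mol, each taken without its sign; in eight of ten pairs the gap moves by 0.3 kcal/mol at most; the order that is called at M06-2X/def2-TZVP, in 19 pairs, stands at ωB97M-V/def2-TZVP in 19, is turned round in none and is too close to call in none; this pair is among those counted. With a further pair of the class in view, carry the gap over from M06-2X/def2-TZVP to ωB97M-V/def2-TZVP unchanged and allow 0.3 kcal/mol, which covers eight cases of ten; against a gap's 0.2 kcal/mol, a barrier's own median move is 1.5 kcal/mol: twice as much or more; these numbers are on the change of level alone, not on how true either level is. This pair's gap moves by 0.3 kcal/mol, within the allowance of 0.3 kcal/mol; and the order stands: the lower barrier is the 3-cyanophenyl member's at M06-2X/def2-TZVP and at ωB97M-V/def2-TZVP.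

How often such an estimate holds was counted on some computed cases of the class; for further cases it may hold less often.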